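`CCCc1ccc[c:5]([O:3][C:7](C)=[S:1])c1`

The reacting ring carbon C5 bears O3 in the left-hand structure of `CCCc1ccc[c:5]([O:3][C:7](C)=[S:1])c1>>CCCc1ccc[c:5]([S:1][C:7](C)=[O:3])c1`. The step drawn here, read from left to right, is a 1,3 shift of an aryl group from oxygen to sulfur in O-aryl thiono compounds. The reactant `CCCc1ccc[c:5]([O:3][C:7](C)=[S:1])c1` is a benzene ring with two substituents: a straight propyl chain, and the oxygen O3 at C5. One unsubstituted ring carbon separates C5 from the ring carbon that bears the propyl chain, which places the two groups meta to each other. O3 links C5 to C7, and C7 carries a methyl group and a double bond to S1. The four atoms C5, O3, C7 and S1 form an open chain in the drawing, with S1 at its end and bound to C7 alone. At the ring, C5-S1 forms and C5-O3 breaks. In the same step, C7-S1 drops to a single bond and O3-C7 rises to a double bond. The product `CCCc1ccc[c:5]([S:1][C:7](C)=[O:3])c1` has sulfur on the ring: S1 now links C5 to C7, and O3 is a carbonyl oxygen on C7. Barriers from the reactant at its lowest located minimum, in electronic energy, in the gas phase, on geometries optimised at B3LYP-D3(BJ)/def2-SVP. This step's barrier reads 46.9 kcal/mol at M06-2X/def2-TZVP and 44.3 kcal/mol at ωB97M-V/def2-TZVP, a move by -2.6 kcal/mol. In its class the 253 steps computed alike have a median move of -2.6 kcal/mol; eight of ten are found in the span from -2.8 kcal/mol to -2.4 kcal/mol: this step lies inside that span. For a next step computed alike expect the barrier at ωB97M-V/def2-TZVP within 0.2 kcal/mol of its barrier at M06-2X/def2-TZVP plus the class's median: eight of ten or more of the counted steps lay inside. This step itself: 46.9 kcal/mol at M06-2X/def2-TZVP against 44.3 kcal/mol at ωB97M-V/def2-TZVP, 2.6 kcal/mol apart; with the median added 44.3 kcal/mol, 0.0 kcal/mol apart: within the allowance. The 253 steps counted include this step.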